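`[H]/N=[C:6]1/[N:3]=[CH:8]C/[C:2]1=N\[H]`

Two exocyclic imine groups sit on the reacting carbons C2 and C6, each with one hydrogen on its nitrogen, and a ring double bond joins N3 to C8 in the step drawn as `[H]/N=[C:6]1/[N:3]=[CH:8]C/[C:2]1=N\[H]>>[H]/N=[C:2]1\C[CH:8]1[N:3]=[C:6]=N`. Steps of two public data sets, computed anew, with the same pattern of forming, breaking and order-changing bonds between the same elements make up its class.

The reactant is a five-membered ring of four carbons and one nitrogen. Read round from C2, the ring runs to C6, then N3, then C8, then an unlabelled methylene carbon, which is bonded to C2. The two imine carbons C2 and C6 are therefore neighbours in the ring. C6 bears its exocyclic imine nitrogen and has a single bond to the ring nitrogen N3. N3 carries no hydrogen and no group beyond its two ring bonds. C8 carries one hydrogen, the double bond to N3 and a single bond to the methylene carbon. C2 bears its exocyclic imine nitrogen, and its two remaining bonds go to C6 and the methylene carbon. The bonds of the methylene carbon to C2 and C8 stand in both structures as drawn.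

Four bonds change across the arrow. C2-C8 forms and C6-C2 breaks, while C6-N3 rises to a double bond and C8-N3 drops to a single bond. At the saddle point the reacting atoms C2, C6, N3 and C8 form a ring of four atoms. In the product the new C2-C8 bond closes a cyclopropane ring with the methylene carbon. C2 bears its imine group on that ring, and C8 bears one hydrogen and N3. C6 now stands in an open carbodiimide chain, with double bonds to N3 and to the terminal nitrogen.

On geometries from B3LYP-D3(BJ)/def2-SVP throughout: electronic energies in the gas phase, with barriers from the minimum at the reactant end of the path. This step's barrier reads 91.0 kcal/mol at M06-2X/def2-TZVP and 93.1 kcal/mol at ωB97M-V/def2-TZVP, a move by +2.1 kcal/mol. The class's own record, 135 steps computed alike: a median move of +0.7 kcal/mol, eight of ten from -1.7 kcal/mol to +2.5 kcal/mol: this step lies inside that span. A next step of this class computed alike: its barrier at M06-2X/def2-TZVP plus the class's median, give or take 2.4 kcal/mol, is what to expect at ωB97M-V/def2-TZVP: it held in eight of ten or more of these steps. This step's own sum, 91.7 kcal/mol, misses its barrier at ωB97M-V/def2-TZVP by 1.4 kcal/mol: within the allowance; taken as it is, the barrier at M06-2X/def2-TZVP misses that at ωB97M-V/def2-TZVP by 2.1 kcal/mol; this step is one of the 135 steps counted.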